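At the reactant end of the path, the five-membered ring of `O=[c:5]1[o:6][c:2](C2CCC2)[n:3][n:4]1C1CC1` is intact. The cyclobutyl group is a four-membered carbon ring and the cyclopropyl group a three-membered one. Around the ring run C2, N3, N4, C5 and O6: C5 carries the exocyclic oxygen, C2 the cyclobutyl group and N4 the cyclopropyl group, while O6 links C5 to C2 and N3 links C2 to N4. The reaction as drawn is `O=[c:5]1[o:6][c:2](C2CCC2)[n:3][n:4]1C1CC1>>O=[C:5]=[O:6].C1CC([C:2]#[N+:3][N-:4]C2CC2)C1`. The step drawn here, read from left to right, is a loss of carbon dioxide from a 1,3,4-oxadiazol-2(3H)-one to a nitrile imine.

Read off the drawing, two bonds of the ring break, C2-O6 and N4-C5. Each of them has one end on the atoms that leave as carbon dioxide: O6 in C2-O6, C5 in N4-C5. C5 departs with O6 and the exocyclic oxygen as `O=[C:5]=[O:6]`, in which O6 is doubly bound to C5. The remaining chain, `[C:2](#[N+:3][N-:4]C1CC1)C1CCC1`, has C2 joined to N3 by a triple bond, a positive formal charge on N3 and a negative one on N4. The cyclobutyl group stays on C2 and the cyclopropyl group on N4.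

As to the energies, what follows is electronic energy at B3LYP-D3(BJ)/def2-SVP in the gas phase, with each barrier counted from the minimum at the reactant end of the path, wherever nothing else is named. As to the bonds, by bond order is meant the Wiberg bond order in the IAO basis, by charge the IAO charge.

Take C2-O6 and N4-C5 on the calculated path: 1% of the way along the stretch of the path in which the bonds change, the electronic energy at B3LYP-D3(BJ)/def2-SVP in the gas phase lies 12.7 kcal/mol above the minimum at the reactant end of the path; C2-O6 measures 1.48 Å (bond order 0.98), N4-C5 measures 1.38 Å (1.12). Do the two bonds change together or one after the other? Along the path C2-O6 changes before N4-C5. Where on the stretch is each bond midway through its change? C2-O6 is half changed at 26% of the stretch of the path in which the bonds change, and N4-C5 is half changed at 54% of that stretch.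

Where does the transition state lie? The transition state is reached at 54% of that stretch. The path runs in one stage. Which of the two bonds has come further there? At the transition state, C2-O6 is further along than N4-C5. Judged by the two breaking bonds, is that point early or late? Early or late is judged here by the bond orders: on average the two breaking bonds have come 70% of their way at the transition state (early under 40%, late over 60%), which makes it late; the place on the way, in per cent of the stretch, is a second measure. How high does the path go? The calculation gives a 54.5 kcal/mol barrier in electronic energy above the minimum at the reactant end of the path at B3LYP-D3(BJ)/def2-SVP in the gas phase, and beside it stands a 59.9 kcal/mol barrier in electronic energy above the minimum at the reactant end of the path at ωB97M-V/def2-TZVP//B3LYP-D3(BJ)/def2-SVP in the gas phase.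

Turn again to C2-O6 and N4-C5: 98% of the way along the stretch of the path in which the bonds change, the electronic energy at B3LYP-D3(BJ)/def2-SVP in the gas phase lies 48.9 kcal/mol above the minimum at the reactant end of the path; C2-O6 measures 2.96 Å (bond order 0.01), N4-C5 measures 2.26 Å (0.13). At 98% of that stretch the path is not yet at its end: the energy there lies 7.3 kcal/mol above the minimum at the product end of the path. The step carries a reaction energy of 41.6 kcal/mol in electronic energy between the minima at the two ends of the path at B3LYP-D3(BJ)/def2-SVP in the gas phase.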